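`CCC[CH2:5][OH:7].COC[N:6]=[CH2:2]`

The alcohol carbon C5 in `CCC[CH2:5][OH:7].COC[N:6]=[CH2:2]>>CCC[CH:5]=[O:7].COC[NH:6][CH3:2]` carries a propyl chain, the hydroxyl group O7-H7 and the hydrogen H5. The imine nitrogen N6 carries a methoxymethyl group, and the imine carbon C2 is a bare methylene end. Read from left to right, the bonds H5-C5 and O7-H7 break, and H5-C2 and H7-N6 form. C5-O7 rises to a double bond and C2-N6 drops to a single bond. As drawn, from left to right, this step is an uncatalysed transfer of two hydrogens from an alcohol to an imine.

The forecaster reasoned that both hydrogens would have to move at once, with no acid or metal to assist. The forecaster argued that this should cost energy through charge separation, with hydride-like character on H5 and protic character on H7. The forecaster judged the imine nitrogen to be only moderately basic. The forecaster thought that the small electrophilic terminal imine should keep the barrier toward the lower part of its range. The forecaster reasoned that the carbonyl pi bond gained should outweigh the carbon-nitrogen pi bond lost. The forecaster assumed that H7-N6 would compare in strength with O7-H7. The forecaster concluded that the step should run downhill.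

How high is the climb? Unless something else is named, an energy here is an electronic energy at ωB97M-V/def2-TZVP on geometries from B3LYP-D3(BJ)/def2-SVP in the gas phase and a barrier is counted from the separated molecules. For this step the calculation finds a barrier of 27.9 kcal/mol above the separated molecules, in electronic energy at ωB97M-V/def2-TZVP//B3LYP-D3(BJ)/def2-SVP in the gas phase. As to the height of the climb, the blind forecast of 35.0 kcal/mol for the barrier in electronic energy above the separated molecules at ωB97M-V/def2-TZVP//B3LYP-D3(BJ)/def2-SVP in the gas phase proved 7.1 kcal/mol too high.

That figure is one of several for the same saddle point. Zero-point energy brings a barrier of 26.0 kcal/mol above the separated molecules, in electronic energy with zero-point energy at ωB97M-V/def2-TZVP//B3LYP-D3(BJ)/def2-SVP in the gas phase. Enthalpy offers a barrier of 25.3 kcal/mol above the separated molecules, in enthalpy at ωB97M-V/def2-TZVP//B3LYP-D3(BJ)/def2-SVP in the gas phase. The free energy of activation is the Gibbs energy of the saddle point minus that of the starting state, at a given temperature and standard state. Free energy then shows a barrier of 38.3 kcal/mol above the separated molecules, in free energy (harmonic, 1 atm) at ωB97M-V/def2-TZVP//B3LYP-D3(BJ)/def2-SVP in the gas phase. The treatment of low modes brings a barrier of 39.2 kcal/mol above the separated molecules, in free energy (low modes after Grimme, 1 atm) at ωB97M-V/def2-TZVP//B3LYP-D3(BJ)/def2-SVP in the gas phase. The other standard state gives a barrier of 36.4 kcal/mol above the separated molecules, in free energy (harmonic, 1 M) at ωB97M-V/def2-TZVP//B3LYP-D3(BJ)/def2-SVP in the gas phase and, with both changes, a barrier of 37.3 kcal/mol above the separated molecules, in free energy (low modes after Grimme, 1 M) at ωB97M-V/def2-TZVP//B3LYP-D3(BJ)/def2-SVP in the gas phase.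

From where is the barrier counted? The two partners also form a complex, and this minimum at the reactant end of the path offers a second zero. That zero gives a barrier of 35.2 kcal/mol above the complex of the two partners, in electronic energy at ωB97M-V/def2-TZVP//B3LYP-D3(BJ)/def2-SVP in the gas phase. Its free-energy counterpart is a barrier of 33.2 kcal/mol above the complex of the two partners, in free energy (harmonic, 1 atm) at ωB97M-V/def2-TZVP//B3LYP-D3(BJ)/def2-SVP in the gas phase. Enthalpy appears as a barrier of 30.6 kcal/mol above the complex of the two partners, in enthalpy at ωB97M-V/def2-TZVP//B3LYP-D3(BJ)/def2-SVP in the gas phase.

The path ends at the aldehyde and the amine. The step closes with a -8.6 kcal/mol reaction energy between the minima at the two ends of the path, in electronic energy at ωB97M-V/def2-TZVP//B3LYP-D3(BJ)/def2-SVP in the gas phase. The same two minima give a -8.4 kcal/mol reaction energy between the minima at the two ends of the path, in electronic energy at B3LYP-D3(BJ)/def2-SVP in the gas phase. The calculation also yields a -11.4 kcal/mol reaction energy between the separate, relaxed molecules of the two sides, in electronic energy at ωB97M-V/def2-TZVP//B3LYP-D3(BJ)/def2-SVP in the gas phase. The blind forecast of -7.0 kcal/mol for the reaction energy in electronic energy between the separate, relaxed molecules of the two sides at ωB97M-V/def2-TZVP//B3LYP-D3(BJ)/def2-SVP in the gas phase proved 4.4 kcal/mol too high.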